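In `[NH:4]=[CH2:9].[H]/N=C\[CH:1]([OH:5])[CH2:3]C>>[H]/N=C\[CH:1]=[O:5].C[CH2:3][CH2:9][NH2:4]`, C1 is the carbon that bears the hydroxyl group, with O5 bonded to it and H5 on O5. C1 also carries one hydrogen, an imine group whose nitrogen bears a hydrogen, and C3, the methylene carbon of an ethyl group. The other molecule has N4 and C9 joined by a double bond: N4 carries one hydrogen, and C9 is a methylene end. No formal charge stands on either molecule.

Set against the products, the drawing requires two new bonds and two broken ones. C9-C3 forms, which attaches the ethyl group to the methylene end of the partner. N4-H5 forms, which places the hydroxyl hydrogen on nitrogen. C3-C1 breaks, and H5-O5 breaks. C1-O5 rises to a double bond, so C1 becomes an aldehyde carbon. C9-N4 drops to a single bond, so N4 ends as the amino group of a propyl chain. The imine group on C1 keeps its drawn bonds on both sides of the arrow, and so does the methyl end of the ethyl group. At the transition state the reacting atoms form a ring of six atoms, running from C1 through O5, H5, N4, C9 and C3 back to C1.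

Two questions stand open. Where along the path does the transition state lie? And do these bonds change together or one after the other?

By bond order is meant the Wiberg bond order in the IAO basis. In what comes next, barriers are counted from the complex of the two partners; unless something else is named they are given in electronic energy, in the gas phase, at B3LYP-D3(BJ)/def2-SVP. The atoms to look at are H5, between O5 and N4, and C3, between C1 and C9. In the calculation, at 25% of the stretch of the path in which the bonds change the electronic energy at B3LYP-D3(BJ)/def2-SVP in the gas phase is 46.0 kcal/mol above the complex of the two partners, with C9-C3 at 2.52 Å (bond order 0.06), N4-H5 at 1.50 Å (0.22), C3-C1 at 2.02 Å (0.76), H5-O5 at 1.00 Å (0.65).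

The next place to look at is the top of the climb. As for its position, the transition state comes at 43% of the stretch of the path in which the bonds change, and judged by how far the bond changes have come, the transition state is central. The climb to this saddle point comes out as a 61.3 kcal/mol barrier in electronic energy above the complex of the two partners at B3LYP-D3(BJ)/def2-SVP in the gas phase, set beside a 70.5 kcal/mol barrier in electronic energy above the complex of the two partners at ωB97M-V/def2-TZVP//B3LYP-D3(BJ)/def2-SVP in the gas phase. Of the two bonds at C3, which has come further there? C3-C1 is further along than C9-C3 at the transition state. And the two bonds at H5? At the transition state, H5-O5 and N4-H5 are about equally far along.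

Beyond the saddle point, the same four bonds are the ones to read, with C3 and H5 again in view. At 75% of the stretch of the path in which the bonds change the electronic energy at B3LYP-D3(BJ)/def2-SVP in the gas phase is 41.6 kcal/mol above the complex of the two partners, with C9-C3 at 2.02 Å (bond order 0.76), N4-H5 at 1.02 Å (0.84), C3-C1 at 2.47 Å (0.09), H5-O5 at 1.75 Å (0.07). The point at 75% of that stretch is not the path's end: its energy stands 45.9 kcal/mol above the minimum at the product end of the path. The calculation gives a -4.3 kcal/mol reaction energy in electronic energy between the minima at the two ends of the path at B3LYP-D3(BJ)/def2-SVP in the gas phase.

Do the bonds change together or one after the other? N4-H5 is half changed at 37% of the stretch of the path in which the bonds change, and C9-C3 is half changed at 55% of that stretch. Along the path C9-C3 lags behind N4-H5. For the bond that H5 leaves, H5-O5 is half changed at 36% of the stretch of the path in which the bonds change. Along the path C9-C3 lags behind H5-O5.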